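`C[C:6](C)(c1ccccc1Cl)[C:8](=[O:5])[N-:9][Cl:2]`

C6 carries two methyl groups and a benzene ring, whose chlorine stands on the ring carbon next to the point of attachment. C6 is also bonded to the carbonyl carbon C8. C8 bears O5 and the anionic nitrogen N9, and N9 holds Cl2. The step as drawn is `C[C:6](C)(c1ccccc1Cl)[C:8](=[O:5])[N-:9][Cl:2]>>C[C:6](C)(c1ccccc1Cl)[N:9]=[C:8]=[O:5].[Cl-:2]`.

As drawn, from left to right, this step is a Hofmann rearrangement of an N-haloamide anion to an isocyanate and a halide ion.

Which bonds have to change? C6-N9 forms, while C6-C8 and N9-Cl2 break, and Cl2 departs as chloride. C8-N9 rises to a double bond. Three drawn changes at C6 and N9 raise one question: do they happen in sequence, or along a single stretch of the path?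

Along the path the bonds change in one stage, and along the path C6-N9 lags behind N9-Cl2.

What does the structure look like at the top of the path? The two bonds that must break begin with C6-C8 at 1.57 Å at the reactant end of the path and N9-Cl2 at 1.81 Å. The saddle point, which has a single imaginary frequency of 436i cm-1, shows 2.24 Å for C6-N9 and 1.83 Å for C6-C8 and 2.37 Å for N9-Cl2 at the transition state.

Next come the bond orders: by bond order is meant the Wiberg bond order in the IAO basis, by charge the IAO charge, at B3LYP-D3(BJ)/ma-def2-SVP (with p functions on hydrogen). How far has each bond come? N9-Cl2 has covered 61% of the way to its product bond order at the transition state, while C6-N9 has covered 20% of the way to its product bond order. C6-C8 has covered 43% of the way to its product bond order. The three forming and breaking bonds have made 42% of their change in bond order on average, and the transition state is central.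

Which atom takes up the negative charge as N9-Cl2 stretches? The calculation places -0.14 e on Cl2 at the reactant end of the path and -0.67 e on Cl2 at the transition state. Beside these stand -0.54 e on N9 at the reactant end of the path and -0.35 e on N9 at the transition state.

How high is the climb to this saddle point? Unless the sentence names something else, read every energy as electronic energy at PBE0-D3(BJ)/def2-TZVP on geometries from B3LYP-D3(BJ)/ma-def2-SVP (with p functions on hydrogen) in a conductor-like polarizable continuum model of water and every barrier as measured from the reactant at its lowest located minimum; the geometries were optimised in that medium too. The calculation gives a barrier of 20.6 kcal/mol in electronic energy above the reactant at its lowest located minimum at PBE0-D3(BJ)/def2-TZVP//B3LYP-D3(BJ)/ma-def2-SVP (with p functions on hydrogen) in a conductor-like polarizable continuum model of water.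

And where does the step end, with the isocyanate and chloride apart? Computed for the step is a reaction energy that comes to -36.7 kcal/mol in electronic energy between the separate, relaxed molecules of the two sides at PBE0-D3(BJ)/def2-TZVP//B3LYP-D3(BJ)/ma-def2-SVP (with p functions on hydrogen) in a conductor-like polarizable continuum model of water.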